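I start with the drawing: `[CH2:7]=[NH+:1][CH2-:5].COc1ccccc1[C:6]#[C:2]C>>COc1ccccc1[C:6]1=[C:2](C)[CH2:7][NH:1][CH2:5]1`. C2 carries a methyl group. C6 carries an aryl ring with a methoxy group in the ortho position. C7 and C5 are bare methylene ends, and both are joined to N1. N1 bears one hydrogen and a formal positive charge, and C5 bears a formal negative charge.

The step drawn here, read from left to right, is a 1,3-dipolar cycloaddition of an azomethine ylide to an alkyne.

Partner A is `[CH2:7]=[NH+:1][CH2-:5]`, which bears N1, C5 and C7, and partner B is `C[C:2]#[C:6]c1ccccc1OC`, which bears C2 and C6.

I list the changes next. Two bonds form: C7-C2 and C5-C6. C7-N1 drops to a single bond. C2-C6, a triple bond as drawn, is a double bond in the product. The new ring has five atoms.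

How hard should this be? The forecaster judged that neither the methyl group nor the aryl ring would act as a strong acceptor. It reasoned that the high-lying filled orbital of the ylide would meet the empty orbital of the alkyne. The forecaster thought that an unstabilized ylide would make the step easy. The forecaster argued that bending the linear alkyne carbons toward the new ring would add to the cost.

Which new bond should be shorter? The forecaster reasoned that the two ylide ends were equivalent, so any difference would have to come from the alkyne. The forecaster expected the aryl ring to stabilize developing negative charge at C6. The forecaster concluded that C5-C6 should be shorter than C7-C2 at the transition state, and further along.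

Now I go to the saddle point. The optimised structure has C7-C2 at 2.39 Å and C5-C6 at 2.59 Å at the transition state. The forecast of 2.40 Å for C7-C2 proved 0.01 Å too long, which counts as a hit. The forecast of 2.25 Å for C5-C6 proved 0.34 Å too short.

I also need the end point of each bond. The path finishes with C7-C2 measuring 1.52 Å at the product end of the path and C5-C6 measuring 1.53 Å.

How far has each bond come? I fix the scale first: the bond orders are of Wiberg's kind, in the IAO basis and the charges are IAO charges, at B3LYP-D3(BJ)/def2-SVP. C7-C2 has covered 23% of the way to its product bond order at the transition state, and C5-C6 has covered 16% of the way to its product bond order. The blind forecast that C5-C6 would be further along than C7-C2 at the transition state has the numbers leaning against it: both the lengths and the bond orders put C7-C2 ahead, though not by enough on every measure for a firm call. On average the two forming bonds stand at 20% of their change in bond order at the transition state. I can place the saddle point now: the transition state is early. The path has a single stage.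

Which partner gives electrons? Partner A has given up 0.16 e of charge at the transition state, and partner B has taken up 0.16 e of charge at the transition state.

Now the energies. Unless something else is named, barriers are counted from the complex of the two partners and given in electronic energy, in the gas phase, at ωB97M-V/def2-TZVP//B3LYP-D3(BJ)/def2-SVP.

What does it cost to bend each partner into shape? The electronic distortion energy of partner B at B3LYP-D3(BJ)/def2-SVP in the gas phase, 7.3 kcal/mol, is larger than that of partner A, 4.7 kcal/mol. Against that cost stands an electronic interaction energy of -12.2 kcal/mol between the two distorted partners at the transition state at B3LYP-D3(BJ)/def2-SVP in the gas phase.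

How high is the step, then? The calculation puts it at a barrier of 6.1 kcal/mol in electronic energy above the complex of the two partners at ωB97M-V/def2-TZVP//B3LYP-D3(BJ)/def2-SVP in the gas phase. The blind forecast of 9.0 kcal/mol for the barrier in electronic energy above the complex of the two partners at ωB97M-V/def2-TZVP//B3LYP-D3(BJ)/def2-SVP in the gas phase proved 2.9 kcal/mol too high.

Where does the step end? It ends with a reaction energy of -81.7 kcal/mol in electronic energy between the minima at the two ends of the path at ωB97M-V/def2-TZVP//B3LYP-D3(BJ)/def2-SVP in the gas phase.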